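Where, on the road from two separate molecules to the ring, does the saddle point stand? We put the step on the board: `CC(=O)[C:2](C)=[N+:1]=[N-:3].CCC[C:9]#[N:4]>>CCC[C:9]1=[N:4][N:3]=[N:1][C@:2]1(C)C(C)=O`. The step drawn here, read from left to right, is a 1,3-dipolar cycloaddition of a diazo compound to a cyano group. Partner A is `CC(=O)[C:2](C)=[N+:1]=[N-:3]`, which bears N1, C2 and N3, and partner B is `CCC[C:9]#[N:4]`, which bears N4 and C9.

Let us read the drawing slowly. C2 carries a methyl group and an acetyl group, and C9 carries a propyl group. The product contains a five-membered ring. Two bonds form, C2-C9 and N3-N4. C2-N1 drops to a single bond, and C9-N4 drops to a double bond. That leaves us with several open questions. Do the two new bonds grow at one pace? Which partner gives electrons? What does it cost to bend each partner into shape? How high is the climb, and where does the step end?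

We begin with the geometry. The optimised structure is s-trans: the oxygen of the carbonyl group on C2 lies on the side of its bond to C2 away from the double bond C2-N1. In the calculation the saddle point has 1.99 Å for C2-C9 and 2.16 Å for N3-N4 at the transition state. Beside these we write C2-C9 at 1.51 Å at the product end of the path and N3-N4 at 1.44 Å.

Bond orders put both new bonds on one scale: the bond orders are of Wiberg's kind, in the IAO basis and the charges are IAO charges, at B3LYP-D3(BJ)/def2-SVP. The bond order of N3-N4 at the transition state, 0.34, is smaller than that of C2-C9, 0.45. In terms of progress, C2-C9 stands at 46% of its change in bond order at the transition state, and N3-N4 stands at 33% of its change in bond order. The bonds already on the board stand at a C2-N1 bond order of 1.12 and a C9-N4 bond order of 2.41. Back to our opening question: on average the two forming bonds stand at 40% of their change in bond order, and the saddle point is early. Along the path the bonds change in one stage.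

Now the electrons. Partner A has given up 0.14 e of charge at the transition state, and partner B has taken up 0.14 e of charge at the transition state. The frontier orbitals offer two pairings, and the gap from the HOMO of partner A to the LUMO of partner B at B3LYP-D3(BJ)/def2-SVP, 7.0 eV, and the gap from the HOMO of partner B to the LUMO of partner A at B3LYP-D3(BJ)/def2-SVP, 6.9 eV, are about the same.

Next comes the height of the climb. What follows is electronic energy at ωB97M-V/def2-TZVP on geometries from B3LYP-D3(BJ)/def2-SVP in the gas phase, with each barrier counted from the complex of the two partners, wherever nothing else is named. The calculation gives a 32.0 kcal/mol barrier in electronic energy above the complex of the two partners at ωB97M-V/def2-TZVP//B3LYP-D3(BJ)/def2-SVP in the gas phase. As for bending each partner into shape, the electronic distortion energy of partner A at B3LYP-D3(BJ)/def2-SVP in the gas phase, 28.5 kcal/mol, is larger than that of partner B, 14.6 kcal/mol. Set against those costs stands an electronic interaction energy of -22.2 kcal/mol between the two distorted partners at the transition state at B3LYP-D3(BJ)/def2-SVP in the gas phase. Our remaining question is where the step ends, and the path closes on a reaction energy that comes to 0.2 kcal/mol in electronic energy between the minima at the two ends of the path at ωB97M-V/def2-TZVP//B3LYP-D3(BJ)/def2-SVP in the gas phase.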